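What happens to each atom when this alkyne meets this sulfenic acid?

In `CC(C)(c1cccnc1)[C:1]#[CH:7].C[S:4][OH:8]>>CC(C)(c1cccnc1)/[CH:1]=[CH:7]/[S@@:4](C)=[O:8]`, the alkyne carbon C1 carries a carbon bearing two methyl groups and a pyridine ring, its neighbour C7 at the end of the chain carries one hydrogen, S4 of the sulfenic acid carries a methyl group and O8, and O8 carries H8. The step drawn here, read from left to right, is a syn addition of a sulfenic acid to an alkyne over five centres, giving the vinyl sulfoxide.

The left side holds two molecules: the terminal alkyne, with its pyridine ring joined through the ring carbon meta to the ring nitrogen, and the sulfenic acid. The right side holds one molecule, the vinyl sulfoxide, drawn as the trans alkene and with one definite configuration at sulfur, which now has three carbon or oxygen neighbours: the methyl group, O8 and C7. Two bonds are new on the product side, C1-H8 and C7-S4. One bond is gone, O8-H8, and H8 passes from O8 to C1. The bond C1-C7 is drawn triple on the left and double on the right. The sulfur-oxygen bond is drawn single on the left and double on the right.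

One set of geometries, optimised at B3LYP-D3(BJ)/def2-SVP, serves both levels; reaction energies are differences between the separate, relaxed molecules of the two sides; the comparison is of electronic energies in the gas phase. This step's reaction energy is -26.6 kcal/mol at B3LYP-D3(BJ)/def2-SVP and -33.0 kcal/mol at B3LYP-D3(BJ)/def2-TZVP; the shift is -6.4 kcal/mol. For this class (289 counted steps), the same change of level shifts the reaction energy by -5.9 kcal/mol in the median, by -6.6 kcal/mol to -4.5 kcal/mol in eight of ten; this step, one of those counted, lies inside that span. With a further step of this class in hand, the class's rule gives its reaction energy at B3LYP-D3(BJ)/def2-TZVP as the one at B3LYP-D3(BJ)/def2-SVP less 5.9 kcal/mol, allowing 1.4 kcal/mol, that span's farthest reach from its median; it is the shift's spread that the margin measures: how near either level comes to the true value is another matter. This step by the rule: -26.6 kcal/mol less 5.9 kcal/mol comes to -32.5 kcal/mol; the calculation at B3LYP-D3(BJ)/def2-TZVP has -33.0 kcal/mol, a gap of 0.5 kcal/mol, inside the margin.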